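`C[Si:6]Cl.C[SiH:8](C)c1cccc(F)c1`

Si6 in `C[Si:6]Cl` carries two groups, a methyl group and a chlorine atom, and has no bond to hydrogen as drawn. Si8 in `C[SiH:8](C)c1cccc(F)c1` carries four: two methyl groups, a benzene ring and H8. That ring stands directly on Si8 and has a fluorine atom meta to it. Methyl is the one kind of group found on both silicon atoms. Each partner brings one halogen atom, chlorine on Si6 itself and fluorine out on the ring of the other partner, and H8 is the only hydrogen among the reacting atoms.

Read across, the whole change is `C[Si:6]Cl.C[SiH:8](C)c1cccc(F)c1>>C[Si@H:6](Cl)[Si:8](C)(C)c1cccc(F)c1`. The step drawn here, read from left to right, is an insertion of a silylene into the Si-H bond of a hydrosilane. The silylene in this step bears a chlorine atom on its silicon.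

Compare the two sides atom by atom. Two bonds form, Si6-Si8 and Si6-H8, and one breaks, Si8-H8. All three involve only Si6, Si8 and H8. Si6, with two groups on the left, has four on the right: the methyl group, the chlorine atom, the former H8 and Si8 with its substituents. Si8 has four groups on both sides, with Si6 in the place of H8. No bond to a methyl group, to the chlorine atom or to the ring changes. The two partners are joined into one molecule, `C[Si@H:6](Cl)[Si:8](C)(C)c1cccc(F)c1`, drawn with a defined configuration at Si6.

The setting, unless another is named: electronic energy, B3LYP-D3(BJ)/def2-SVP, the gas phase, with a barrier measured from the complex of the two partners. Bond orders are Wiberg bond orders in the IAO basis.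

The three atoms to watch along the path are Si6, Si8 and H8, and their three mutual distances are the ones to read from the reactant end onward. Take these atoms on the climb: 24% into the stretch of the path in which the bonds change, the electronic energy at B3LYP-D3(BJ)/def2-SVP in the gas phase stands at 7.6 kcal/mol above the complex of the two partners; Si6-Si8 is 2.65 Å long (bond order 0.31), Si6-H8 is 1.80 Å long (0.37), Si8-H8 is 1.57 Å long (0.56).

Where does the transition state lie? 53% of the stretch of the path in which the bonds change lies before the transition state. The three forming and breaking bonds have made 52% of their change in bond order at the transition state, on average: by that measure (under 40% early, over 60% late) it is central; where it lies on the way, in per cent of the stretch, is another measure. The path has a single stage.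

How high does the energy stand at that transition state? The calculation finds a barrier that comes to 11.4 kcal/mol in electronic energy above the complex of the two partners at B3LYP-D3(BJ)/def2-SVP in the gas phase. Beside it stands a barrier that comes to 8.2 kcal/mol in electronic energy above the complex of the two partners at ωB97M-V/def2-TZVP//B3LYP-D3(BJ)/def2-SVP in the gas phase.

And what do Si6-Si8, Si6-H8 and Si8-H8 look like beyond the transition state? 98% into the stretch of the path in which the bonds change, the electronic energy at B3LYP-D3(BJ)/def2-SVP in the gas phase stands at 4.2 kcal/mol below the complex of the two partners; Si6-Si8 is 2.34 Å long (bond order 0.87), Si6-H8 is 1.54 Å long (0.87), Si8-H8 is 2.40 Å long (0.04).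

At 98% of that stretch the path is not yet at its end: the energy there lies 31.4 kcal/mol above the minimum at the product end of the path. The calculation gives a reaction energy that comes to -35.6 kcal/mol in electronic energy between the minima at the two ends of the path at B3LYP-D3(BJ)/def2-SVP in the gas phase.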